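In `CC[C:2]1=[C:8](Cl)[CH2:1][C:7](=[O:5])[CH2:3]1>>CC[C:2]([C:8](Cl)=[CH2:1])=[CH2:3].[C-:7]#[O+:5]`, the bonds C1-C7 and C3-C7 have to break, and no pair of atoms has to be newly joined. The step drawn here, read from left to right, is a cheletropic loss of carbon monoxide from a cyclic ketone to a diene. The reactant `CC[C:2]1=[C:8](Cl)[CH2:1][C:7](=[O:5])[CH2:3]1` is a five-membered ring ketone with one carbon-carbon double bond in the ring. C7 carries the carbonyl oxygen O5 and is joined to C1 and C3, each a methylene carbon. C2 and C8 are the doubly bonded ring atoms: C2 bears an ethyl group, and C8 bears a chlorine atom. Two molecules stand on the product side. The first, `[CH2:1]=[C:8](Cl)[C:2](=[CH2:3])CC`, is an open-chain diene: C1-C8 rises to a double bond, C2-C3 rises to a double bond, and C8-C2 drops to a single bond. C1 and C3 are its two methylene ends. The second, `[C-:7]#[O+:5]`, is carbon monoxide: C7-O5, a double bond in the reactant, is a triple bond here, with a formal negative charge on C7 and a formal positive charge on O5. All energies are electronic energies in the gas phase; by reaction energy is meant the difference between the separate, relaxed molecules of the two sides; one set of geometries, optimised at B3LYP-D3(BJ)/def2-SVP, serves both levels. The reaction energy of this step is 32.2 kcal/mol at B3LYP-D3(BJ)/def2-SVP, 26.9 kcal/mol at ωB97M-V/def2-TZVP; the shift is -5.3 kcal/mol. For this class (454 counted steps), the median shift is -4.6 kcal/mol and eight of ten fall between -6.5 kcal/mol and -3.4 kcal/mol; this step, one of those counted, lies inside that span. On a further step of the class, the class's rule gives that step's reaction energy at ωB97M-V/def2-TZVP as the one at B3LYP-D3(BJ)/def2-SVP less 4.6 kcal/mol, usually to within 1.9 kcal/mol (how far that span reaches from its median); such a margin covers the move from one level to the other and says nothing of the error left at the second. Worked on this step, 32.2 kcal/mol less 4.6 kcal/mol makes 27.6 kcal/mol, where ωB97M-V/def2-TZVP gives 26.9 kcal/mol; the two values lie 0.7 kcal/mol apart, inside the margin.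

How often such an estimate holds was counted on some computed cases of the class; for further cases it may hold less often.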